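Question: for the reaction `CC[C:7]#[N:4].O[CH:3]([NH2:1])[CH3:6]>>[H]/[N:1]=[CH:3]\O.CC/[C:7](=[N:4]\[H])[CH3:6]`, what did a forecast from the structures alone say about the barrier, the forming bonds and the look of the transition state, and what does the calculation give on each?

The forecaster's first thought was that the hard part should be the methyl group. The forecaster reasoned that a saturated carbon would be a poor migrating group beside a hydrogen. It reasoned that a methyl caught between two carbons would have to take a flattened, five-coordinate shape, and that this should cost much beyond what a hydrogen bridging two nitrogens would cost. The forecaster thought that the hydroxyl group and the nitrogen lone pair would help the new double bond somewhat, but it expected the cost of the methyl to remain. From this the forecaster argued for a barrier above those of ordinary hydrogen-transfer reactions of this cyclic kind. On geometry, the forecaster reasoned that a methyl handed from carbon to carbon should have stretched partial bonds on both sides, and it guessed the forming carbon-carbon distance from that. The forecaster assumed that the hydrogen would sit about evenly between its two nitrogens, and it guessed its distance to the receiving nitrogen from that. The forecaster judged that the bonds made and the bonds lost should be of matching kinds, so that the two sides should lie close in energy. It concluded that the transition state should be central.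

The drawn structures say the following. The reactants are the nitrile `CC[C:7]#[N:4]` and the amino alcohol `O[CH:3]([NH2:1])[CH3:6]`. In the amino alcohol, C3 bears the hydroxyl group, the methyl carbon C6 and the nitrogen N1, which bears H1. Between reactants and products C6-C7 forms and H1-N4 forms, while C3-C6 breaks and N1-H1 breaks. C3-N1 rises to a double bond, and the triple bond C7-N4 is drawn double in the product. The products are `[H]/[N:1]=[CH:3]\O` and `CC/[C:7](=[N:4]\[H])[CH3:6]`. The reacting atoms form a ring of six atoms at the transition state.

The energies are electronic energies at B3LYP-D3/TZVP in the gas phase, each side as the set optimised it, each molecule on its own: the energies and the saddle point come from the RGD1 data set, which assigned the saddle point to this reaction with a trained classifier and reports no path followed from it at a DFT level. Ours are the bond orders (Wiberg, IAO basis) and the IAO charges, at B3LYP-D3(BJ)/def2-SVP on the set's geometries.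

The geometry comes before the energies. For the new carbon-carbon contact, the optimised saddle point has C6-C7 measuring 2.18 Å at the transition state. The forecast of 2.15 Å for C6-C7 was 0.03 Å too short, which counts as a hit. The bond that gives up the methyl group appears there with C3-C6 measuring 2.43 Å. Turning to the hydrogen, the same structure shows H1-N4 measuring 1.57 Å, beside N1-H1 measuring 1.09 Å. As to that distance to N4: the forecast of 1.30 Å for H1-N4 was 0.27 Å too short.

The bond orders tell how much of each change is present in this one structure. The bond order of H1-N4 at the transition state, 0.22, is smaller than that of C6-C7, 0.40. The bond order of N1-H1 at the transition state, 0.67, is larger than that of C3-C6, 0.29. Expressed as shares, C3-C6 has made 71% of its change in bond order at the transition state, and C6-C7 has made 39% of its change in bond order. For the two bonds to hydrogen, N1-H1 has made 27% of its change in bond order, and H1-N4 has made 23% of its change in bond order. At the transition state, C3-C6 is further along than C6-C7. The two bonds that only change their order show a C3-N1 bond order of 1.42 at the transition state and a C7-N4 bond order of 2.49. On average the four forming and breaking bonds stand at 40% of their change in bond order. On where the transition state stands between the two sides, the blind forecast that the transition state would be central holds: the transition state is central.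

Now the energies. The two sides are separated by an 8.1 kcal/mol reaction energy. At this level they lie further apart in energy than the forecaster expected. The back reaction meets a reverse barrier of 65.6 kcal/mol above the separate products. In the forward direction the calculation finds a 73.7 kcal/mol barrier above the separate reactants. The blind forecast of 58.0 kcal/mol for the barrier was 15.7 kcal/mol too low.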